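The question is which bonds change in this step, between which labelled atoms, and what the drawing places at the reacting atoms. In `CCC[C@:5]1(CC)[CH2:8][C:2](=O)[O:7]1>>CCC[C:5](CC)=[O:7].O=[C:2]=[CH2:8]`, C5 carries a propyl group and an ethyl group, C8 carries two hydrogens, and C2 carries a carbonyl oxygen. The step drawn here, read from left to right, is a [2+2] cycloreversion of a beta-lactone to a ketene and a carbonyl compound. The reactant `CCC[C@:5]1(CC)[CH2:8][C:2](=O)[O:7]1` is a four-membered ring, and O7 is its ester oxygen, bonded to the carbonyl carbon C2 and to C5, which is a stereocentre as drawn. The bonds C8-C5 and O7-C2 break, and they are the two ring bonds that share no atom. C5-O7 rises to a double bond. This gives the ketone `CCC[C:5](=[O:7])CC`, whose carbonyl carbon C5 bears the propyl and ethyl groups and is no longer a stereocentre. C8-C2 rises to a double bond. This gives the ketene `[CH2:8]=[C:2]=O`, in which C2 is double-bonded both to its oxygen and to C8, a methylene end. Every barrier here is an electronic energy at B3LYP-D3(BJ)/def2-SVP; the geometries are those optimised in the gas phase, and a solvent model enters by single-point energies on them; as its zero a barrier has the reactant at its lowest located minimum. From a conductor-like polarizable continuum model of acetonitrile to the SMD (solvation model based on density) continuum model of acetonitrile this step's barrier goes from 51.2 kcal/mol to 51.4 kcal/mol: a change of +0.2 kcal/mol. With 167 steps of this class counted, the median of the shifts is +0.5 kcal/mol, and +0.3 kcal/mol to +0.8 kcal/mol is the span of eight in ten; this step, itself counted, lies below that span. If a further step of this class is in question, the estimate of the barrier in the SMD model of acetonitrile is the value in the conductor-like model of acetonitrile plus 0.5 kcal/mol, the margin being 0.3 kcal/mol, the farthest that the span runs from its median; such a margin leaves each model's own error aside; the margin of this class is larger than half of its median shift (0.3 kcal/mol against 0.5 kcal/mol): in eight of ten counted steps the barrier shifts the same way, by +0.3 kcal/mol at one end and +0.8 kcal/mol at the other. This step's barrier by the rule is 51.2 kcal/mol plus 0.5 kcal/mol, which is 51.7 kcal/mol, and the calculation in the SMD model of acetonitrile has 51.4 kcal/mol; the two lie 0.3 kcal/mol apart, inside the margin; the barrier in the conductor-like model of acetonitrile, left as it is, lies 0.2 kcal/mol from the value computed in the SMD model of acetonitrile: nearer than the rule's estimate; a step past the span's end nearer the median may still be inside the margin, which goes by the longer side.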